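`O=C(C(F)(F)F)[C:5]#[N+:8][S-:9].C[C:6](c1c(F)c(F)c(F)c(F)c1F)=[O:3]`

How high is the barrier of this step, and how much does that number differ from one level of theory to another?

Two bonds have to be made, C5-C6 and S9-O3, and none has to be broken outright, as the drawing shows: `O=C(C(F)(F)F)[C:5]#[N+:8][S-:9].C[C:6](c1c(F)c(F)c(F)c(F)c1F)=[O:3]>>C[C@@:6]1(c2c(F)c(F)c(F)c(F)c2F)[C:5](C(=O)C(F)(F)F)=[N:8][S:9][O:3]1`. Start with the left partner. It carries a linear chain of three atoms, C5, N8 and S9, with a formal plus charge on N8 and a formal minus charge on S9, and a trifluoroacetyl group hangs on C5. The right partner is a ketone: C6 bears a methyl group and a pentafluorophenyl ring, and its oxygen is O3. Now look at the right side of the arrow. The triple bond C5-N8 has become a double bond, and C6-O3 drops to a single bond. The atoms C5, N8, S9, O3 and C6 now close a ring of five atoms, and C6 has four single bonds. The step drawn here, read from left to right, is a 1,3-dipolar cycloaddition of a nitrile sulfide to a carbonyl group. This way round is one of two ways in which these two partners could add; calculation alone does not settle which way such partners take in an experiment.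

The saddle point and the minima on both sides were optimised at B3LYP-D3(BJ)/def2-SVP. Every other level that we meet today is a single point on those geometries. So there are two things to ask at each level. How high does the saddle point stand above the two partners? And what energy separates the two sides of the arrow?

Here the level is B3LYP-D3(BJ)/def2-SVP in the gas phase, energies are told in electronic energy and a barrier is measured from the separated molecules, save where something else is named. For the geometry's own level, the calculation arrives at a 12.0 kcal/mol barrier above the separated molecules, in electronic energy at B3LYP-D3(BJ)/def2-SVP in the gas phase. Across the whole step, this same treatment yields a reaction energy of -18.5 kcal/mol between the separate, relaxed molecules of the two sides, in electronic energy at B3LYP-D3(BJ)/def2-SVP in the gas phase.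

The next single point keeps the basis set and changes the functional. Here the saddle point comes out with a 10.7 kcal/mol barrier above the separated molecules, in electronic energy at PBE0-D3(BJ)/def2-SVP//B3LYP-D3(BJ)/def2-SVP in the gas phase. The two sides of the arrow now stand at a reaction energy of -25.3 kcal/mol between the separate, relaxed molecules of the two sides, in electronic energy at PBE0-D3(BJ)/def2-SVP//B3LYP-D3(BJ)/def2-SVP in the gas phase. How large is the shift in the barrier? In electronic energy in the gas phase, the change from B3LYP-D3(BJ)/def2-SVP to PBE0-D3(BJ)/def2-SVP//B3LYP-D3(BJ)/def2-SVP lowers the barrier, counted from the separated molecules, by 1.3 kcal/mol.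

The remaining single point changes functional and basis set at once. With these two changes, the step has a 14.6 kcal/mol barrier above the separated molecules, in electronic energy at ωB97M-V/def2-TZVP//B3LYP-D3(BJ)/def2-SVP in the gas phase. For the two ends of the step, the result is a reaction energy of -31.7 kcal/mol between the separate, relaxed molecules of the two sides, in electronic energy at ωB97M-V/def2-TZVP//B3LYP-D3(BJ)/def2-SVP in the gas phase. And the shift against the geometry's own level? In electronic energy in the gas phase, the change from B3LYP-D3(BJ)/def2-SVP to ωB97M-V/def2-TZVP//B3LYP-D3(BJ)/def2-SVP raises the barrier, counted from the separated molecules, by 2.6 kcal/mol.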